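`C[c:9]1[n:4][n:8][n:7](C(F)(F)F)[n:2]1`

C9-N4 and N7-N8 break, C9-N2 ends as the triple bond of the open chain, and N8-N4 ends as the triple bond of dinitrogen; nothing joins atoms that were apart at the start. The whole step, with its labels, is `C[c:9]1[n:4][n:8][n:7](C(F)(F)F)[n:2]1>>C[C:9]#[N+:2][N-:7]C(F)(F)F.[N:4]#[N:8]`.

The reactant is `C[c:9]1[n:4][n:8][n:7](C(F)(F)F)[n:2]1`, a tetrazole: a five-membered ring of one carbon and four nitrogens. Going round the ring from the carbon gives C9, N4, N8, N7, N2 and back to C9. Two ring atoms carry groups. C9 has a methyl group, and N7 has a trifluoromethyl group, attached through that group's carbon. N4, N8 and N2 carry no substituent. Between the two substituted atoms, one way round the ring passes N2 alone, and the other way passes N4 and N8.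

Neighbour count in the ring compound: C9 has three (the methyl carbon, N4, N2), N7 has three (N8, N2, the trifluoromethyl carbon), and N2, N4 and N8 have two each.

One molecule goes in and two come out. N4 and N8 leave as a unit, `N#N`, with no group on either atom. The other three ring atoms stay joined as an open chain, `C[C:9]#[N+:2][N-:7]C(F)(F)F`, a nitrile imine. Read along that chain, the order is methyl group, C9, N2, N7, trifluoromethyl group, so each group stays on its original atom and the two groups stand at opposite ends. As drawn, N2 has a formal positive charge and N7 a formal negative charge. C9 and N7 now have two neighbours each, and N2 still has two, with C9 and N7 as its partners throughout.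

A card of this reaction's class is counted over 39 reactions that we have computed ourselves, each with a path that joins its two ends; each is, as drawn, a loss of dinitrogen from a 2,5-disubstituted tetrazole to a nitrile imine; all of them have an acceptor group, an alkyl group or a substituted alkyl group as their varied group. A barrier counts from the minimum at the reactant end of the path; all energies are electronic, at ωB97M-V/def2-TZVP//B3LYP-D3(BJ)/def2-SVP in the gas phase. On the card the middle eight tenths of the barriers run from 45.7 kcal/mol to 52.9 kcal/mol, around a median of 51.5 kcal/mol. The card's test on itself: each member is left out in turn and given the median of the others; the mean absolute error is 2.3 kcal/mol, and 79% of the estimates lie within two kcal/mol. For this reaction the estimate, the median of the other members, is 51.5 kcal/mol. The barrier from the calculation itself is 36.8 kcal/mol. This barrier lies under the lower end of the span in which eight of ten of the card's barriers lie. The estimate is 14.7 kcal/mol too high; this miss is larger than the card's mean error, 2.3 kcal/mol. At the saddle point, C9-N4: between 1.78 Å and 1.83 Å in eight of ten of the card's reactions, 1.81 Å by the card's estimate, 1.75 Å in the calculation; N7-N8: between 2.13 Å and 2.26 Å in eight of ten of the card's reactions, 2.16 Å by the card's estimate, 2.18 Å in the calculation. The saddle point is late, judged by how far the bond changes have come.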